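In `O=C(c1ccc([C:9]#[N+:1][S-:3])cc1)C(F)(F)F.Br[C:7]#[CH:4]>>O=C(c1ccc(-[c:9]2[n:1][s:3][cH:4][c:7]2Br)cc1)C(F)(F)F` two new bonds have to be made, C9-C7 and S3-C4. Nothing has to be broken outright: the triple bonds C9-N1 and C7-C4 each keep their two atoms joined, as ring bonds of the product. As drawn, from left to right, this step is a 1,3-dipolar cycloaddition of a nitrile sulfide to an alkyne.

The nitrile sulfide, `O=C(c1ccc([C:9]#[N+:1][S-:3])cc1)C(F)(F)F`, is built on a benzene ring. C9 is the carbon of the reacting unit: it bears that ring and is triple-bonded to N1. N1 carries a formal plus charge and is bonded in turn to S3, which carries a formal minus charge and has no other neighbour. The three atoms C9, N1 and S3 make a chain, with C9 and S3 as its two ends. Para to C9 on the benzene ring stands a trifluoroacetyl group, a ketone carbonyl with a trifluoromethyl group on it. None of the bonds of that group is among those that change.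

The alkyne, `[CH:4]#[C:7]Br`, is bromoacetylene: two carbons joined by the triple bond C7-C4, with bromine on C7 and hydrogen on C4. Neither carbon bears anything else. The pairing as drawn joins C7, the carbon with the bromine, to the carbon end of the chain, and C4, the carbon with the hydrogen, to the sulfur end.

New in the product, `O=C(c1ccc(-[c:9]2[n:1][s:3][cH:4][c:7]2Br)cc1)C(F)(F)F`, is a five-membered ring of C9, N1, S3, C4 and C7, with nitrogen and sulfur as neighbours. In it C9 bears the benzene ring, C7 the bromine and C4 the hydrogen, and N1 and S3 carry no formal charge.

On geometries from B3LYP-D3(BJ)/def2-SVP throughout: electronic energies in the gas phase, with barriers from the separated molecules. This step's barrier reads 13.3 kcal/mol at M06-2X/def2-TZVP and 10.8 kcal/mol at ωB97M-V/def2-TZVP, a move by -2.5 kcal/mol. Over 298 steps of the class, computed alike, that change has a median of -1.8 kcal/mol; its middle eight tenths run from -2.5 kcal/mol to -1.2 kcal/mol: this step lies at the lower edge of that span. In eight of ten or more of these steps the class's median, added to the barrier at M06-2X/def2-TZVP, gave the barrier at ωB97M-V/def2-TZVP to within 0.7 kcal/mol: on a next step of the class computed alike allow for that much. This step's own sum, 11.5 kcal/mol, misses its barrier at ωB97M-V/def2-TZVP by 0.7 kcal/mol: within the allowance.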